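Bonds to make and break in `[H]/N=[C:8](/N)[O:4][C:5](C#C)=[CH2:9]>>[H]/N=[C:8](/N)[CH2:9][C:5](C#C)=[O:4]`: C8-C9 has to form and C8-O4 has to break. The class of this step gathers steps that start from one molecule, drawn from a public data set and recomputed at one level, in each of which, as here, a carbon-carbon bond forms, a carbon-oxygen bond breaks, a carbon-oxygen single bond becomes a double bond and a carbon-carbon double bond becomes a single bond. In the steps of one class the same bonds change and the same ones share an atom; the members have at most 10 non-hydrogen atoms.

Note to self: start with what each reacting atom carries in the reactant. C8 bears three heteroatoms: an imino nitrogen with its hydrogen, joined by a double bond; an amino nitrogen; and O4. O4 is the bridge, singly bonded to C8 on one side and to C5 on the other. C5 carries an ethynyl group, and its double bond runs to C9, a methylene end with two hydrogens. In the reactant C8 and C9 are linked only through O4 and C5, three bonds apart along that chain. In the same step C5-O4 rises to a double bond and C5-C9 drops to a single bond. At the saddle point the reacting atoms C8, O4, C5 and C9 form a ring of four atoms. New in the product: C8 bears C9 in place of O4, C9 is a methylene carbon linking C8 and C5, and C5 is a ketone carbon with O4 as its carbonyl oxygen.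

In this class one molecule passes through the saddle point; its barriers here are measured from the minimum at the reactant end of the path, at B3LYP-D3(BJ)/def2-SVP, gas phase, on that level's own geometries and harmonic frequencies. To the electronic barrier is added the change in zero-point energy, the energy that a molecule's vibrations keep even at absolute zero. This step's barrier is 57.3 kcal/mol in electronic energy and 54.6 kcal/mol with zero-point energy: a correction of -2.7 kcal/mol. 79 steps of the class are counted: their median correction is -2.3 kcal/mol, and four of five run from -3.1 kcal/mol to -1.4 kcal/mol; this step's correction lies inside that range. For a further step of the class: its electronic barrier less 2.3 kcal/mol, margin 0.9 kcal/mol: enough in at least four of five counted steps. What the median correction gives here, 55.0 kcal/mol, misses the computed 54.6 kcal/mol by 0.4 kcal/mol: inside the margin.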